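The first reaction on our board is `C=C(C)N(C)[N:8]=[C:10]=N.[CH4:7]>>[H]/N=[C:10](\[NH:8]N(C)C(=C)C)[CH3:7]`, and the second reaction is `[C-:5]#[O+:11].C[NH:6][C:3](=O)C=O>>C[NH:6][C:5](=[O:11])[C:3](=O)C=O`.

Let us take the first reaction and read it slowly. On the left of the arrow stands methane, its carbon labelled C7 and one of its hydrogens named H7. Opposite it stands a carbodiimide: a carbon, C10, doubly bonded to two nitrogens, with N8 on one side and a nitrogen that carries a hydrogen on the other. N8 is singly bonded to a further nitrogen, and that nitrogen holds a methyl group and an isopropenyl group. The isopropenyl group, with its methylene end and its methyl group, stands away from the changing bonds and comes through as drawn.

Now we go through the changes at the reacting atoms. C7-C10 forms, and methane's carbon becomes a methyl group on C10. N8-H7 forms. C7-H7 breaks. N8-C10 drops to a single bond. The other double bond at C10 stands in the product as it stood in the carbodiimide. Counting at C10, we get two double bonds at the start and, at the end, a double bond to nitrogen, a single bond to N8 and a single bond to C7. What we have at the end is an amidine, with a hydrogen on N8 and the bond between the two neighbouring nitrogens still in place. At the transition state the reacting atoms C7, H7, N8 and C10 form a ring of four atoms. What does the calculation make of a ring of four atoms with a hydrogen in it?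

All barriers here stand at ωB97M-V/def2-TZVP on geometries from B3LYP-D3(BJ)/def2-SVP in the gas phase; each barrier is counted from the separated molecules. A frequency calculation at B3LYP-D3(BJ)/def2-SVP gives the zero-point and thermal terms; the temperature is 298.15 K. For the first reaction, in kcal/mol: 70.7 in electronic energy, 68.8 with zero-point energy, 67.8 as an enthalpy, 77.6 as a free energy (harmonic, 1 atm), 76.2 as a free energy (low modes after Grimme, 1 M).

We turn to the second reaction. Carbon monoxide comes in here, drawn with a triple bond between C5 and O11, a negative formal charge on C5 and a positive one on O11. Opposite it stands an amide: N6 bears a methyl group and a hydrogen and is bonded to the carbonyl carbon C3, and C3 also bears a formyl group.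

Here C5-C3 forms and N6-C5 forms, N6-C3 breaks, and C5-O11 drops to a double bond. The carbon of carbon monoxide ends up between N6 and C3. Counting at C5, we get a triple bond at the start and, at the end, a double bond to O11 and single bonds to N6 and C3. C3 keeps its carbonyl oxygen and its formyl group and trades N6 for C5 as a neighbour. The formal charges are gone from the product, which holds a chain of three carbonyl carbons: the amide carbon C5, then C3, now a ketone carbon, then the formyl carbon, which comes through as drawn. At the transition state three of the four named atoms, C5, C3 and N6, form a ring, and C5-O11 lies outside it. And what does the calculation make of a ring of three atoms with C5 in it?

For the second reaction, in kcal/mol: 65.8 in electronic energy, 65.7 with zero-point energy, 64.9 as an enthalpy, 75.8 as a free energy (harmonic, 1 atm), 74.1 as a free energy (low modes after Grimme, 1 M). At 298.15 K a move of the standard state from 1 atm to 1 M takes 1.9 kcal/mol (RT ln 24.46) off both free-energy barriers: two molecules become one saddle point in each reaction. What is left of the last step once the standard state is set aside, +0.5 in the first reaction and +0.2 kcal/mol in the second, is the low modes' treatment after Grimme.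

Let us set the two drawings next to each other. Each reaction builds a new carbon-carbon bond and a new bond to a nitrogen, and each loses one single bond. Each also takes a multiple bond down by one step of bond order: a double bond to a single bond in the reaction of methane, a triple bond to a double bond in the reaction of carbon monoxide. The drawings part at the atoms that travel. In the reaction of methane a hydrogen passes from a carbon to a nitrogen; in the reaction of carbon monoxide a nitrogen passes from one carbon to another, and every changing bond runs between heavy atoms. The groups around the changes differ too: a bond between two nitrogens and an isopropenyl group in the one, a formyl group in the other. The hydrogens of the first reaction sit on methane, on the two methyl groups, on the methylene end and on the carbodiimide's nitrogen; those of the second reaction sit on the methyl group, on the amide nitrogen and on the formyl carbon. Setting the drawing of methane beside that of carbon monoxide, we find that one or more of the bonds that form or break in the first reaction end at a hydrogen atom, in the second reaction none does; both start from two molecules and end as one; the two are paired because their electronic barriers lie within 5.0 kcal/mol, their heavy atoms within three, they share no molecule and are not of one class.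

In electronic energy the first reaction's barrier is the higher by 4.9 kcal/mol, in free energy (low modes after Grimme, 1 M) by 2.1 kcal/mol: the gap has shrunk by 2.8 kcal/mol. Step by step, the first reaction's barrier less the second's changes by -1.8 with zero-point energy, by -0.2 on the way to enthalpy, by -1.1 on the way to free energy and by +0.3 kcal/mol in the last step; a plus raises the first reaction's barrier against the second's. No other step moves the gap as far as zero-point energy does; among pairs of this kind (a hydrogen at the changing bonds in one reaction alone; both from two molecules to one) chosen as this one is, computed alike, in which one step leads at all, it is that step in 57 of every 100. Adding zero-point energy moves the first reaction's barrier by -1.9 and the second reaction's by -0.1 kcal/mol: the first reaction's step is the lower.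

The bond C7-H7 sits in methane, on the left of the arrow, between the carbon that ends up on C10 and the hydrogen that ends up on N8.

Before anything changes the first reaction has thirteen bonds to hydrogen as drawn, the second five. Above 2,500 cm-1 the first reaction has thirteen modes in the two separate molecules and twelve at the saddle point, the second five and five; in both the first count equals the number of bonds to hydrogen atoms; the first reaction has one such mode fewer at its saddle point and one bond to hydrogen that breaks, C7-H7; the second reaction has none fewer and none that breaks. The modes above 2,500 cm-1 move the first reaction's barrier by -4.8 and the second's by -0.2 kcal/mol: the first reaction's part is the lower; all other modes together move the first's by +2.9 and the second's by +0.1 kcal/mol. The zero-point step is the lower where a hydrogen is among the atoms whose bonds form or break, as in 67 of 100 pairs of this kind; here every pair of the kind is counted, whichever step leads, and only the two zero-point steps are compared. Stretches of bonds to hydrogen make up the modes above 2,500 cm-1; the first reaction's saddle point has one such stretch fewer than the two separate molecules, that of the bond to hydrogen that breaks, and that stretch's zero-point energy comes off the barrier; the modes above 2,500 cm-1 put 4.6 kcal/mol between the two zero-point steps, and all other modes together close 2.8 kcal/mol of that gap again.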